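The ring where the bonds change holds six reacting atoms at the saddle point, exo in shape, and they can be read off the reaction as drawn: `Br[c:9]1[cH:5][cH:4]o[cH:8]1.c1coc([CH:1]=[O:2])n1>>Br[C:9]1=[CH:5][C@H:4]2O[C@@H:8]1[C@H:1](c1ncco1)[O:2]2`.

Going through the labels: in `Br[c:9]1[cH:5][cH:4]o[cH:8]1`, C4 and C8 are the two carbons bonded to the ring oxygen, and C9 carries the bromine. In `[O:2]=[CH:1]c1ncco1`, C1 and O2 are the carbon and oxygen of the carbon-oxygen double bond, and C1 also carries the second ring. Two new bonds form, C8-C1 and C4-O2. C9-C5 rises to a double bond, while C8-C9, C5-C4 and C1-O2 each drop to a single bond. In `Br[C:9]1=[CH:5][C@H:4]2O[C@@H:8]1[C@H:1](c1ncco1)[O:2]2`, C4 and C8 end up as bridgeheads with three links between them: the old ring oxygen, the C9-C5 unit and the C1-O2 unit.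

As drawn, from left to right, this step is a hetero-Diels-Alder reaction of a diene with a heterodienophile.

The saddle point and the minima on both sides were optimised at B3LYP-D3(BJ)/def2-SVP, and every other level below is a single point on those geometries. Open questions for these notes: how high is this saddle point at each level, and on which side of zero does the reaction energy come out each time?

The setting, unless another is named: electronic energy, B3LYP-D3(BJ)/def2-SVP, the gas phase, with a barrier measured from the separated molecules.

Starting from the home number, the calculation gives a 21.3 kcal/mol barrier at B3LYP-D3(BJ)/def2-SVP in the gas phase, in electronic energy, above the separated molecules. Next in line, one basis set along, stands a 24.3 kcal/mol barrier at B3LYP-D3(BJ)/def2-TZVP//B3LYP-D3(BJ)/def2-SVP in the gas phase, in electronic energy, above the separated molecules. A new name on the list brings a 16.9 kcal/mol barrier at PBE0-D3(BJ)/def2-SVP//B3LYP-D3(BJ)/def2-SVP in the gas phase, in electronic energy, above the separated molecules. Its partner in the other basis set shows an 18.9 kcal/mol barrier at PBE0-D3(BJ)/def2-TZVP//B3LYP-D3(BJ)/def2-SVP in the gas phase, in electronic energy, above the separated molecules. The list closes with a 24.7 kcal/mol barrier at ωB97X-D/def2-TZVP//B3LYP-D3(BJ)/def2-SVP in the gas phase, in electronic energy, above the separated molecules.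

Now the two ends of the step, with the levels in the same sequence. The home entry is a reaction energy of 5.1 kcal/mol at B3LYP-D3(BJ)/def2-SVP in the gas phase, in electronic energy, between the separate, relaxed molecules of the two sides. Beside it I note a reaction energy of 9.0 kcal/mol at B3LYP-D3(BJ)/def2-TZVP//B3LYP-D3(BJ)/def2-SVP in the gas phase, in electronic energy, between the separate, relaxed molecules of the two sides. The next entry is a reaction energy of -3.1 kcal/mol at PBE0-D3(BJ)/def2-SVP//B3LYP-D3(BJ)/def2-SVP in the gas phase, in electronic energy, between the separate, relaxed molecules of the two sides. Then comes a reaction energy of -0.7 kcal/mol at PBE0-D3(BJ)/def2-TZVP//B3LYP-D3(BJ)/def2-SVP in the gas phase, in electronic energy, between the separate, relaxed molecules of the two sides. The last entry is a reaction energy of 3.8 kcal/mol at ωB97X-D/def2-TZVP//B3LYP-D3(BJ)/def2-SVP in the gas phase, in electronic energy, between the separate, relaxed molecules of the two sides.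

Now the shifts against the geometry's own level, in the same sequence again. Taking the basis set step, from B3LYP-D3(BJ)/def2-SVP to B3LYP-D3(BJ)/def2-TZVP//B3LYP-D3(BJ)/def2-SVP the barrier, counted from the separated molecules, rises by 3.0 kcal/mol; both barriers are in electronic energy in the gas phase. For the next name, from B3LYP-D3(BJ)/def2-SVP to PBE0-D3(BJ)/def2-SVP//B3LYP-D3(BJ)/def2-SVP the barrier, counted from the separated molecules, falls by 4.4 kcal/mol; both barriers are in electronic energy in the gas phase. With its second basis set, from B3LYP-D3(BJ)/def2-SVP to PBE0-D3(BJ)/def2-TZVP//B3LYP-D3(BJ)/def2-SVP the barrier, counted from the separated molecules, falls by 2.4 kcal/mol; both barriers are in electronic energy in the gas phase. Closing the list, from B3LYP-D3(BJ)/def2-SVP to ωB97X-D/def2-TZVP//B3LYP-D3(BJ)/def2-SVP the barrier, counted from the separated molecules, rises by 3.4 kcal/mol; both barriers are in electronic energy in the gas phase.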